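Step as drawn, before anything else, because every group I need sits in it: `C/[N:8]=[N+:7](\C)[N-:4]c1c(F)c(F)c(F)c(F)c1F.Br[C:6]#[CH:5]>>C[N:8]1[N:7](C)[N:4](c2c(F)c(F)c(F)c(F)c2F)[C:6](Br)=[CH:5]1`.

Groups at the reacting atoms, read straight off the drawing. The azimine `C/[N:8]=[N+:7](\C)[N-:4]c1c(F)c(F)c(F)c(F)c1F` is an open chain of three nitrogens, N8, N7 and N4. N8 at one end carries a methyl group. N7 in the middle carries the second methyl group and the formal plus charge. N4 at the other end carries the formal minus charge and a pentafluorophenyl group, whose ring carbon bonded to N4 has a fluorine-bearing carbon on each side. The other reactant, `[CH:5]#[C:6]Br`, is a bromoalkyne with just two carbons: C6 carries the bromine and C5 carries a hydrogen. Neither carbon has any other substituent.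

The step drawn here, read from left to right, is a 1,3-dipolar cycloaddition of an azimine to an alkyne.

Now the account of the bonds, so that I can redo it from the structures alone. The two ends of the nitrogen chain are the atoms that reach the alkyne; N7 in the middle gets no new partner. Two bonds form: N8-C5 joins the methyl-bearing end nitrogen to the carbon with the hydrogen, and N4-C6 joins the aryl-bearing end nitrogen to the carbon with the bromine. N8-N7 drops to a single bond. C5-C6 is a triple bond in the alkyne and a double bond in the product. N7-N4 is drawn single on both sides of the arrow.

The product `C[N:8]1[CH:5]=[C:6](Br)[N:4](c2c(F)c(F)c(F)c(F)c2F)[N:7]1C` is a five-membered ring of three nitrogens and two carbons, with the drawn formal charges gone. Going round it: N8 with its methyl group, N7 with its methyl group, N4 with the pentafluorophenyl group, C6 with the bromine, C5 with the hydrogen, and back to N8. The aryl-bearing nitrogen and the bromine-bearing carbon are neighbours in this ring. So are the methyl-bearing N8 and the hydrogen-bearing C5. All atoms of both reactants stand in the product.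

At the saddle point the reacting atoms N8, N7, N4, C6 and C5 form a ring of five atoms.

A bond's progress is the share made of its change in Wiberg bond order from end to end of the path; the energies, electronic, in the gas phase, at B3LYP-D3(BJ)/def2-SVP, count from the complex of the two partners. 18.7 kcal/mol is the barrier, -51.8 kcal/mol the reaction energy. At the saddle point N8-C5 measures 1.98 Å (bond order 0.41) and N4-C6 measures 2.50 Å (bond order 0.22). 30%: so far, on the mean, the two forming bonds have come at the saddle point; over 158 steps of the class, computed alike, the median is 30%, and the middle eight tenths run from 28% to 32%: this step lies inside that span. Up to a reaction energy of -51.5 kcal/mol, their median, these steps make up the more downhill half, with saddle points at a median of 29%; the other half at 30%: within a point of each other: in this class the two halves do not part; this step is of the more downhill half. Three classes computed alike, in the order of their median reaction energies, each with that median and with the median of how far the bonds have come at its saddle points: this step's own class, 158 steps: -51.5 kcal/mol, 30%; 54 steps of the kind a ring closure of an alpha-diazoimine to a 1,2,3-triazole: -22.4 kcal/mol, 20%; 333 steps of the kind a cheletropic loss of carbon monoxide from a cyclic ketone to a diene: +28.4 kcal/mol, 58%. On a next step of this step's class allow for 2 points to either side of the class's median: eight of ten or more of its steps lie within that.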